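Every bond stays in place on both sides of this step. Start and end share one drawing. `C(C(NCc1ccc(F)cc1Cl)=O)c1[n:7]([c:3]([n:2]c1)-[c:5]1[cH:1]cc(F)c[c:9]1[F:8])[CH2:4]C` I begin with the labels. C3 sits in the five-membered ring, between N2 and N7. C5 belongs to the fluorinated six-membered ring. The bond C3-C5 joins these two rings, and that is where I look. The source of both energies and geometries is OrbMol v2 (a neural network potential). An ethyl group hangs on N7. An amide arm leaves the five-membered ring at the carbon beside N7, and it ends in a second benzene ring with chlorine and fluorine on it. I set that arm aside and watch the two inner rings. The step is a rotation about the bond linking two aromatic rings, through the flat form. Now I check the four atoms around C3-C5. Next to the axis, C9 bears a fluorine, C1 bears a hydrogen, N7 bears a methylene carbon and N2 is bare I mark H4 on the ethyl group and H1 on the six-membered ring. The drawing leaves me several questions. Which atom passes which? How far from the flat form does the molecule start and end? Which contacts are tightest at the top? Does the axis stretch, and does the angle at C3 give way? What does the passage cost, and do the two ends differ in energy? I take the passage first. In the flat form N7 lines up with C1, and N2 with C9 I have one route to follow. The passage with N7 facing C9 was not computed. Next I read the turning itself. At the top the twist about C3-C5 comes to 1°; it is about 50° at the outset and about 65° at the finish At the top the torsion N7-C3-C5-C9 comes to -178° Then I go to the two edges of the passage. Where N7 passes C1, H4···H1 closes to 1.84 Å at the top On the edge where N2 faces C9, the closest contact at the top is N2···F8 at 2.61 Å I note the level behind these geometries. The potential was built to copy ωB97M-V/def2-TZVPD. Now I read the axis. At the outset C3-C5 is 1.47 Å, at the top 1.48 Å, at the finish 1.48 Å I read the angle at C3 as well. The angle N2-C3-C5 goes from 125° through 122° at the top to 126° That settles the shape at the three points. I turn to the energies. Counting starts at the starting minimum, in gas-phase electronic energy. The way over the top costs a 4.8 kcal/mol barrier. The path was followed from one starting conformer. I compare the two ends last. The end minus the start comes to 0.6 kcal/mol, and the two count as level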